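Let us write the step on the board: `CC(C)(C)[C:3](/[CH:5]=[CH:4]\[O:7][C:2](C)=O)=[O:8]>>CC(C)(C)/[C:3](=[CH:5]/[CH:4]=[O:7])[O:8][C:2](C)=O`. O8-C2 forms and O7-C2 breaks. The acetyl carbon C2 starts on O7 and ends on O8, the oxygen on C3, the carbon that carries the tert-butyl group. Along the chain between those two oxygens, C4-O7 rises to a double bond, C3-C5 rises to a double bond, O8-C3 drops to a single bond and C5-C4 drops to a single bond. The reactant has its ketone at C3 and its ester oxygen at O7; the product has an aldehyde at C4 and its ester oxygen at O8. The step drawn here, read from left to right, is a 1,5-shift of an acyl group between the two oxygens of an enol ester of a 1,3-dicarbonyl compound.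

We have one set of structures to work with: the saddle point and the minima on both sides were optimised at B3LYP-D3(BJ)/def2-SVP, and every other level we write up is a single point on those structures. So two questions go on the board. How high does the saddle point stand above the reactant? And how far does that number differ from one level to the next? One convention for the board: what follows is electronic energy at B3LYP-D3(BJ)/def2-SVP in the gas phase wherever nothing else is named, with each barrier counted from the reactant at its lowest located minimum.

Shifts come before barriers, level by level. We begin with a change of basis set alone: in electronic energy in the gas phase, the change from B3LYP-D3(BJ)/def2-SVP to B3LYP-D3(BJ)/def2-TZVP//B3LYP-D3(BJ)/def2-SVP raises the barrier, counted from the reactant at its lowest located minimum, by 1.1 kcal/mol. Next comes a level with another functional as well as that basis set: in electronic energy in the gas phase, the change from B3LYP-D3(BJ)/def2-SVP to M06-2X/def2-TZVP//B3LYP-D3(BJ)/def2-SVP raises the barrier, counted from the reactant at its lowest located minimum, by 5.2 kcal/mol. The third level on our list also has its own functional: in electronic energy in the gas phase, the change from B3LYP-D3(BJ)/def2-SVP to ωB97X-D/def2-TZVP//B3LYP-D3(BJ)/def2-SVP raises the barrier, counted from the reactant at its lowest located minimum, by 4.3 kcal/mol.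

Now the heights themselves, in that same order of levels, with the geometry's own level at the head of the row: keeping the structures of the saddle point and of the minima on both sides as B3LYP-D3(BJ)/def2-SVP gave them, the barrier in electronic energy above the reactant at its lowest located minimum in the gas phase is 13.2 kcal/mol at B3LYP-D3(BJ)/def2-SVP, 14.2 kcal/mol at B3LYP-D3(BJ)/def2-TZVP, 18.3 kcal/mol at M06-2X/def2-TZVP and 17.4 kcal/mol at ωB97X-D/def2-TZVP.

The other open number is the gap between the two ends of the step, `CC(=O)O/C=C\C(=O)C(C)(C)C` on the left and `CC(=O)O/C(=C\C=O)C(C)(C)C` on the right. What does each level make of it? On the structures as optimised, the calculation gives a 0.4 kcal/mol reaction energy in electronic energy between the separate, relaxed molecules of the two sides at B3LYP-D3(BJ)/def2-SVP in the gas phase. With the basis set changed, we write down a 1.6 kcal/mol reaction energy in electronic energy between the separate, relaxed molecules of the two sides at B3LYP-D3(BJ)/def2-TZVP//B3LYP-D3(BJ)/def2-SVP in the gas phase. The next entry in the row is a 1.3 kcal/mol reaction energy in electronic energy between the separate, relaxed molecules of the two sides at M06-2X/def2-TZVP//B3LYP-D3(BJ)/def2-SVP in the gas phase. The row closes with a 2.1 kcal/mol reaction energy in electronic energy between the separate, relaxed molecules of the two sides at ωB97X-D/def2-TZVP//B3LYP-D3(BJ)/def2-SVP in the gas phase.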